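In `N[C:7]1=[C:6](N)[CH:9](O)[C:8]1=O>>N[C:7](=[C:8]=O)/[C:6](N)=[CH:9]/O`, C9-C8 is the one bond that has to break, and no bond has to be made between atoms not yet joined. Steps of two public data sets, computed anew, with the same pattern of forming, breaking and order-changing bonds between the same elements make up its class. The reactant is a cyclobutenone: a four-membered carbon ring of C6, C7, C8 and C9, with its one ring carbon-carbon double bond between C6 and C7. C8 is the carbonyl carbon of the ring and bears no further group. C6 and C7 each bear an amino group. C9 is the saturated ring carbon; it bears a hydroxyl group and a hydrogen, and it is bonded to both C6 and C8. C7 is bonded to C8 by a single bond, which places the carbonyl carbon next to the amino-bearing alkene carbon. C9-C8 breaks, and the ring opens. C9-C6 rises to a double bond. C6-C7 drops to a single bond. C8-C7 rises to a double bond. No hydrogen changes its carbon, and each amino group, the hydroxyl group and the carbonyl oxygen stay on the atoms that bore them in the reactant. The product is an open chain of the four carbons in the order C8, C7, C6, C9, with two new double bonds: it is a ketene and an enol in one molecule. C8 is now the central carbon of the ketene, doubly bonded to C7 and to its oxygen. C9 is now an alkene carbon, and as drawn its hydroxyl group stands trans to C7 across the new double bond to C6. Electronic energies in the gas phase, barriers from the minimum at the reactant end of the path; both levels on geometries from B3LYP-D3(BJ)/def2-SVP. The barrier of this step: 27.8 kcal/mol at M06-2X/def2-TZVP; 28.4 kcal/mol at ωB97M-V/def2-TZVP; the move, +0.6 kcal/mol. Its class, 40 steps computed alike, has a median of +0.7 kcal/mol for that change, with eight of ten from 0.0 kcal/mol to +1.0 kcal/mol: this step lies inside that span. In eight of ten or more of these steps the class's median, added to the barrier at M06-2X/def2-TZVP, gave the barrier at ωB97M-V/def2-TZVP to within 0.7 kcal/mol: on a next step of the class computed alike allow for that much. This step's own sum, 28.5 kcal/mol, misses its barrier at ωB97M-V/def2-TZVP by 0.1 kcal/mol: within the allowance; without the median added the miss is 0.6 kcal/mol; this step is itself among the 40 steps counted.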